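How high is the barrier of this step, `C/[N:7]=[N+:6](/C)[O-:5].CO[CH:3]=[CH2:8]>>CO[C@H:3]1[N:7](C)[N:6](C)[O:5][CH2:8]1`, and how far does that number differ from one surrounding to another?

The ring to start from holds N7, N6, O5, C8 and C3: at the saddle point these reacting atoms form a ring of five atoms, and the transition state is exo. Walk round it one reactant at a time. N7 carries a methyl group and is joined by a double bond to N6. N6 carries the other methyl group and is also bonded to O5. As drawn, N6 bears the formal plus charge and O5 the formal minus charge. This reactant is therefore a chain of three atoms with N7 and O5 at its two ends. The other reactant brings two carbons joined by a double bond: C3 carries a methoxy group and one hydrogen, and C8 is the methylene end.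

Now read the product. N7 is bonded to C3, and O5 is bonded to C8. So each end of the chain takes one carbon, and N7-C3 and O5-C8 form in the same step. N7-N6 drops to a single bond, and C3-C8 drops to a single bond. The formal charges of the drawing are gone, and every atom of the product is neutral as drawn.

Count the product's ring as drawn: C3, N7, N6, O5, C8 and back to C3, five atoms. N7 now has three single bonds, to its methyl group, to N6 and to C3. N6 has three single bonds as well, to its methyl group, to N7 and to O5. O5 links N6 and C8. The methoxy group stays on C3, and its oxygen stands outside the ring. C3 is a stereocentre in the product as drawn.

Energies are electronic, at B3LYP-D3(BJ)/def2-SVP; the barrier is counted from the complex of the two partners; each number in a solvent rests on single points at the gas-phase geometries and is set against the gas phase; 0.5 kcal/mol or less counts as about the same. The calculation gives this ring closure a barrier of 32.4 kcal/mol in the gas phase. In the conductor-like model acetonitrile raises the barrier by 0.7 kcal/mol and toluene raises it by 0.3 kcal/mol: the second counts as about the same as in the gas phase. In SMD acetonitrile raises the barrier by 0.1 kcal/mol and toluene lowers it by 0.2 kcal/mol: both count as about the same as in the gas phase. For acetonitrile SMD leaves the barrier 0.6 kcal/mol below the conductor-like model's, the larger of the two gaps between the models. The charges are IAO charges. The labelled atoms are N7, N6 and O5 of the chain and C3 and C8 of the carbon pair; at them N7-C3 and O5-C8 form, and N7-N6 and C3-C8 each drop to a single bond. At the transition state the labelled atoms bear 0.44 e less charge, signs aside, than at the reactant end of the path. Take 100 steps computed alike whose labelled atoms bear over 0.10 e less charge, signs aside, at the transition state: acetonitrile in the conductor-like model lowers the barrier in 31 of them, leaves it about the same in 35 and raises it in 34; this step is among the 34 with the higher barrier; in SMD acetonitrile leaves this step's barrier about the same.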